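A: The forecaster had the drawn structures of `CO[C:5]([O:7][CH2:4][C:1](CC#N)=[CH2:3])=[CH2:8]` and `CO[C:5](=[O:7])[CH2:8][CH2:3][C:1](CC#N)=[CH2:4]`, the list of bonds that change, the method and the medium. It had no energy, no length and no bond order.

B: What can anyone read from the drawing?

A: O7 is joined to C5 on one side and to the methylene C4 on the other. C5 also carries a methoxy group and is doubly bonded to C8. C4 hangs on C1, which is doubly bonded to C3 and bears the cyanomethyl group. C8-C3 forms and O7-C4 breaks. In the product C5-O7 rises to a double bond and C4-C1 rises to a double bond, while C8-C5 and C1-C3 drop to single bonds. The reacting atoms make a ring of six at the transition state, in the boat shape.

B: How did the forecaster get from there to a barrier?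

A: The forecaster reasoned that the methoxy group on C5 would support positive character at that carbon. It thought that the cyanomethyl group on C1 should matter very little for the barrier. The forecaster judged that the boat would cost something over a chair.

B: And the two lengths?

A: The forecaster pictured a dissociative saddle point with the breaking side running in front. It expected the carbon-oxygen bond to be clearly stretched, and it expected the new carbon-carbon bond to be still long.

B: Where along the path did it put the saddle point?

A: The forecaster concluded that the transition state should be central, since it pictured one bond partly broken and the other only starting to form.

B: Then to the calculation, geometry to begin with. How long is the new bond at the saddle point?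

A: The optimised structure has a C8-C3 distance of 2.52 Å at the transition state, on the way to a C8-C3 distance of 1.54 Å at the product end of the path. On that length, the blind forecast of 2.40 Å for C8-C3 at the transition state was 0.12 Å too short, which counts as a hit.

B: And the bond that goes?

A: It starts from an O7-C4 distance of 1.42 Å at the reactant end of the path and the saddle point shows an O7-C4 distance of 1.87 Å at the transition state. The forecast of 1.95 Å for O7-C4 was 0.08 Å too long, which counts as a hit.

B: Lengths are one yardstick. What about bond orders?

A: A definition is needed here: by bond order is meant the Wiberg bond order in the IAO basis, by charge the IAO charge, at B3LYP-D3(BJ)/def2-SVP. The calculation finds a bond order of 0.24 for C8-C3 at the transition state and a bond order of 0.48 for O7-C4. As shares of the whole change, C8-C3 stands at 24% of its change in bond order, and O7-C4 stands at 49% of its change in bond order.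

B: What of the bonds that only change order?

A: They come out with a bond order of 1.31 for C5-O7, a bond order of 1.30 for C4-C1 and a bond order of 1.50 for C8-C5.

B: Do the two main bonds give one figure for the position?

A: Yes: on average the two forming and breaking bonds stand at 36% of their change in bond order. As to where the saddle point lies, the blind forecast that the transition state would be central does not hold: this is an early transition state.

B: That leaves the energy. By which convention?

A: For the energies, what follows is electronic energy at M06-2X/def2-TZVP on geometries from B3LYP-D3(BJ)/def2-SVP in the gas phase wherever nothing else is named, with each barrier counted from the reactant at its lowest located minimum. The whole step comes with a reaction energy of -34.3 kcal/mol in electronic energy between the separate, relaxed molecules of the two sides at M06-2X/def2-TZVP//B3LYP-D3(BJ)/def2-SVP in the gas phase.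

B: And the height of the climb?

A: The boat saddle point carries a barrier of 30.3 kcal/mol in electronic energy above the reactant at its lowest located minimum at M06-2X/def2-TZVP//B3LYP-D3(BJ)/def2-SVP in the gas phase. Against this number, the blind forecast of 29.0 kcal/mol for the barrier in electronic energy above the reactant at its lowest located minimum at M06-2X/def2-TZVP//B3LYP-D3(BJ)/def2-SVP in the gas phase was 1.3 kcal/mol too low, which counts as a hit.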